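The bonds that have to be made and broken are all in this drawing, `C[S@:4](=[N:7]S(=O)(=O)c1ccco1)[C:1](C)(C)[CH3:2]>>C[S:4][NH:7]S(=O)(=O)c1ccco1.C[C:1](C)=[CH2:2]`: H2-N7 forms, while H2-C2 and C1-S4 break. The starting material is a single molecule, a sulfilimine. S4 carries a methyl group, a tert-butyl group and a double bond to N7, and it is a stereocentre as drawn. C1 is the central carbon of the tert-butyl group: it is joined to S4, to two methyl groups and to C2. C2 is the third methyl carbon of that group, and it is the one that gives up H2. N7 carries no hydrogen in the reactant. Its other substituent is a sulfonyl group, whose sulfur is joined to a furan ring at the ring carbon next to the ring oxygen. The chain C2, C1, S4, N7 links the carbon that loses H2 to the nitrogen that takes it up, all within one molecule. Two molecules come out of the step. One is isobutene, in which C2-C1 rises to a double bond. The other is a sulfenamide, in which N7 now bears the former H2 and S4 keeps its methyl group and a single bond to nitrogen.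

We have computed 40 reactions of this reaction's class ourselves and counted them into a card (the numbers of one class's reactions, counted together); as drawn, each of them is a syn elimination of a sulfilimine over five centres, the nitrogen taking the beta hydrogen, giving an alkene and a sulfenamide; without exception they start from an N-acylsulfilimine with an ethyl group or a tert-butyl group on sulfur, or an N-sulfonylsulfilimine with an ethyl group or a tert-butyl group on sulfur. The setting: electronic energy, ωB97M-V/def2-TZVP//B3LYP-D3(BJ)/def2-SVP, the gas phase; a barrier is measured from the minimum at the reactant end of the path. The card's barriers have a median of 33.9 kcal/mol; eight of ten lie between 30.0 kcal/mol and 35.7 kcal/mol. The card's test on itself: each member is left out in turn and given the median of the others; the mean absolute error is 1.7 kcal/mol, and 70% of the estimates lie within two kcal/mol. For this reaction, left out of the count, the card says 34.0 kcal/mol. This reaction's own calculation finds a barrier of 32.6 kcal/mol. Against the card's middle eight tenths this barrier lies inside the span. The estimate missed by 1.4 kcal/mol, too high; that is about as large as the card's mean error of 1.7 kcal/mol. At the saddle point, H2-N7 measures 1.40 Å to 1.47 Å in eight of ten of the card's reactions, 1.43 Å by the card's estimate and 1.47 Å in the calculation; H2-C2 measures 1.25 Å to 1.30 Å in eight of ten of the card's reactions, 1.28 Å by the card's estimate and 1.24 Å in the calculation; C1-S4 measures 2.39 Å to 2.55 Å in eight of ten of the card's reactions, 2.41 Å by the card's estimate and 2.53 Å in the calculation.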